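For the step `N[C:7](N)([OH:6])[C:5](O)(O)[NH2:8]>>N[C:7](N)([NH2:8])[C:5](O)(O)[OH:6]`, how high is the barrier in each of two calculations on one set of geometries, where does this step stand among its class, and what is to be allowed for on a next step of that class?

The step has to make C7-N8 and C5-O6 and has to break C7-O6 and C5-N8. The bonds that change in this step: a carbon-nitrogen bond forms, a carbon-oxygen bond forms, a carbon-nitrogen bond breaks and a carbon-oxygen bond breaks; the members of its class, steps that start from one molecule, drawn from two public data sets and recomputed here, share this pattern. In the steps of one class the same bonds change and the same ones share an atom; the members have at most 10 non-hydrogen atoms.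

The reactant, `N[C:7](N)([OH:6])[C:5]([NH2:8])(O)O`, is a neutral open chain of two carbon atoms bonded to each other, with eight non-hydrogen atoms in all. C7 bears two unlabelled amino groups and the hydroxyl oxygen O6. C5 bears two unlabelled hydroxyl groups and the amino nitrogen N8. Both carbons are saturated, each with four single bonds, and every nitrogen and oxygen of the molecule is bound to one of these two carbons. At the saddle point the reacting atoms C7, O6, C5 and N8 form a ring of four atoms. The product, `N[C:7](N)([NH2:8])[C:5](O)(O)[OH:6]`, is new in what its carbons bear: C7 now holds N8 beside its two other amino groups, three nitrogens in all, and C5 now holds O6 beside its two other hydroxyl groups, three oxygens in all.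

The geometries come from B3LYP-D3(BJ)/def2-SVP; the barriers, electronic energies in the gas phase, count from the minimum at the reactant end of the path. This step's barrier reads 83.6 kcal/mol at B3LYP-D3(BJ)/def2-SVP and 88.6 kcal/mol at ωB97M-V/def2-TZVP, a move by +5.0 kcal/mol. That move has a median of +1.4 kcal/mol in its class (107 steps computed alike) and runs from -1.9 kcal/mol to +6.9 kcal/mol in eight of ten: this step lies inside that span. Here the allowance outweighs the class's median move, +1.4 kcal/mol; what carries over to a next step computed alike is the barrier at B3LYP-D3(BJ)/def2-SVP plus the class's median, with an allowance of 5.5 kcal/mol, as an estimate of the barrier at ωB97M-V/def2-TZVP: eight of ten or more of the counted steps lay inside. If nothing is added, this step's barrier at B3LYP-D3(BJ)/def2-SVP is 5.0 kcal/mol off the one at ωB97M-V/def2-TZVP; once the median is added the distance is 3.6 kcal/mol (the sum: 85.0 kcal/mol): within the allowance. This step belongs to the 107 steps counted.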